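`O=[N+]([O-])c1ccc([N:5]=[N+:6]=[N-:4])cc1.CO/[CH:1]=[CH:3]/C`

Look at the two partners as drawn, and start with what sits on the atoms that react. On the azide, N5 carries a benzene ring, and that ring bears a nitro group at the para position. N5 is joined to N6, which carries the formal plus charge, and N6 is joined to N4, which carries the formal minus charge. What sits on N4? Nothing: it is the free end of the azide. Now turn to the alkene. C1 bears a methoxy group through its oxygen, and C3 bears a methyl group. Each of these two carbons also carries one hydrogen.

Write the step out: `O=[N+]([O-])c1ccc([N:5]=[N+:6]=[N-:4])cc1.CO/[CH:1]=[CH:3]/C>>CO[C@@H:1]1[N:4]=[N:6][N:5](c2ccc([N+](=O)[O-])cc2)[C@H:3]1C`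

The step drawn here, read from left to right, is a 1,3-dipolar cycloaddition of an azide to an alkene.

Read the labels across the arrow, and you can list the changes yourself. What is new? N5-C3 forms and N4-C1 forms. The product holds a five-membered ring of three nitrogens and two carbons. What happens to the old bonds? In the drawing, N5-N6 drops to a single bond, and C3-C1 drops to a single bond. Where do the groups end up? The methoxy-bearing carbon C1 is now bonded to N4, and the methyl-bearing carbon C3 is now bonded to N5. N5 keeps its benzene ring, so the ring nitrogen next to C3 carries the nitro-substituted ring.

Now you can follow the path, and you need two conventions for that. For all that comes, the level is B3LYP-D3(BJ)/def2-SVP in the gas phase, the energies are given in electronic energy and a barrier is counted from the complex of the two partners, unless something else is named. Charges are IAO charges and bond orders are Wiberg bond orders in the IAO basis. The path runs in one stage.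

Keep your eye on N5-C3 and N4-C1. 1% of the way along the stretch of the path in which the bonds change, the electronic energy at B3LYP-D3(BJ)/def2-SVP in the gas phase lies 13.2 kcal/mol above the complex of the two partners; N5-C3 measures 2.55 Å (bond order 0.05), N4-C1 measures 2.65 Å (0.05).

Where does the transition state lie? 43% of the stretch of the path in which the bonds change lies before the transition state. And how high does it stand? The calculation gives a barrier of 21.6 kcal/mol at B3LYP-D3(BJ)/def2-SVP in the gas phase, in electronic energy, above the complex of the two partners. Right beside it stands a barrier of 26.6 kcal/mol at ωB97M-V/def2-TZVP//B3LYP-D3(BJ)/def2-SVP in the gas phase, in electronic energy, above the complex of the two partners. How far have the two forming bonds come there? At the transition state the two forming bonds stand, on average, at 34% of their change in bond order; under 40% counts as early and over 60% as late, so it is early; the per cent of the stretch measures something else, the place on the way.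

Stay with N5-C3 and N4-C1 at a second point on the way. 49% of the way along the stretch of the path in which the bonds change, the electronic energy at B3LYP-D3(BJ)/def2-SVP in the gas phase lies 21.2 kcal/mol above the complex of the two partners; N5-C3 measures 2.12 Å (bond order 0.37), N4-C1 measures 2.09 Å (0.42). The point at 49% of that stretch is not the path's end: its energy stands 42.7 kcal/mol above the minimum at the product end of the path. For the step as drawn, you have a -21.5 kcal/mol reaction energy at B3LYP-D3(BJ)/def2-SVP in the gas phase, in electronic energy, between the minima at the two ends of the path.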